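How far along its path does the saddle point of this step lie, and where does that stand among steps of its class?

Let us start with the bonds that have to be made and broken, reading them off the reaction as drawn: `[F:9][C:2][F:3].N#CC[C:1]#[C:8]C(F)(F)F>>N#CC[C:1]1=[C:8](C(F)(F)F)[C@@:2]1([F:9])[F:3]`. Two bonds form, C2-C1 and C2-C8, and none is drawn as breaking. Both new bonds start from the same atom, C2, and every atom of the two molecules on the left stands in the one molecule on the right. The step drawn here, read from left to right, is an addition of a singlet carbene to an alkyne (a cyclopropene forms).

Now take the molecules one at a time. The carbene is `[F:9][C:2][F:3]`. Its carbon, C2, is bonded to the two fluorines F9 and F3 and to nothing else. The alkyne is `N#CC[C:1]#[C:8]C(F)(F)F`. Read it from the left: a cyano group, a methylene carbon, C1, C8, and a trifluoromethyl group. So C1 and C8 are the two ends of the triple bond, and neither end carries a hydrogen. C1 bears the cyanomethyl group, attached through its methylene carbon. C8 bears the trifluoromethyl group, attached through its carbon, which carries three fluorines. The two ends of the triple bond therefore carry different groups.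

The product is `N#CC[C:1]1=[C:8](C(F)(F)F)[C@@:2]1([F:9])[F:3]`. It has a three-membered ring made of C1, C8 and C2. The link between C1 and C8 is drawn triple on the left and double on the right, and it is the double bond of the ring. C2 now has four bonds, to C1, C8, F9 and F3. The cyanomethyl group is still on C1 and the trifluoromethyl group is still on C8, and both are drawn alike on the two sides.

So the step takes one carbon from two bonds to four, and it joins that carbon to both ends of the triple bond. What remains to ask is where the saddle point stands between the two ends of the path. The calculation followed that path from the saddle point down to both ends, the complex of the two partners on one side and the cyclopropene on the other.

Energies are electronic, at B3LYP-D3(BJ)/def2-SVP in the gas phase, counted from the complex of the two partners; how far a bond has come means the share made of its change in Wiberg bond order between the path's two ends. 8.8 kcal/mol is the barrier, -52.8 kcal/mol the reaction energy. The saddle point has C2-C1 at 1.97 Å (bond order 0.39) and C2-C8 at 2.57 Å (bond order 0.31). The 207 steps of its class, computed alike, have a median of 27% for how far the two forming bonds have come at the saddle point, and eight of ten lie between 20% and 36%; here it is 35% on the mean: this step lies at the upper edge of that span, within a point of its end. Halved at the median of their reaction energies, -55.8 kcal/mol, these steps show a median of 25% at the saddle points of the more downhill half and of 32% in the other half: in this class the bonds have come less far at the saddle points of the more downhill steps; this step is of the less downhill half. Three classes, computed alike and ordered by their median reaction energies, each with that median and, behind it, the median of how far the bonds have come at its saddle points: this step's own class, 207 steps: -55.8 kcal/mol, 27%; 2,211 steps of the kind a Claisen-type [3,3]-sigmatropic rearrangement of an allyl vinyl or allyl aryl ether, sulfide or amine: -16.3 kcal/mol, 44%; 56 steps of the kind a 1,2-shift of silicon from carbon to oxygen in an acylsilane: +31.7 kcal/mol, 53%. Within 9 points of the median of this step's class: there lie eight of ten or more of its steps, and so much a next step of the class has to allow for; less far the more downhill that next step is.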